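In `C[SiH:9](C)[C@H:4]1[CH:1]=[CH:3][CH:7]=[C:8]1c1ccoc1>>C[SiH:9](C)[C@@H:1]1[CH:4]=[C:8](c2ccoc2)[CH:7]=[CH:3]1`, the ring carbon C4 bears a dimethylsilyl group and one hydrogen, and its ring neighbour C8 bears a furan ring, joined through a furan carbon that is not bonded to the oxygen. As drawn, from left to right, this step is a [1,5]-sigmatropic shift of a silyl group around a cyclopentadiene ring. The five ring carbons of the reactant run C4, C1, C3, C7, C8 and back to C4. C4 is the one saturated ring carbon and a stereocentre as drawn. Its silicon atom, Si9, carries two methyl groups and one hydrogen. The ring holds two double bonds, C1-C3 and C7-C8, linked through the single bond C3-C7. C1, C3 and C7 each bear one hydrogen, while C8 bears none. The furan ring stands on C8, next to the carbon that loses the silyl group, and its own bonds are the same on both sides of the reaction as drawn. The silicon atom changes its ring carbon: Si9-C4 breaks and Si9-C1 forms, and C1 is the neighbour of C4 on the side away from C8. Within the ring, C1-C3 drops to a single bond and C7-C8 drops to a single bond, whereas C3-C7 rises to a double bond and C4-C8 rises to a double bond. The product is an isomer of the reactant. Its saturated ring carbon is C1, a stereocentre bearing the silyl group and one hydrogen, and its new double bonds are C3-C7 and C4-C8, the latter placing the furan-bearing C8 in a double bond to C4, which bears one hydrogen. On geometries from B3LYP-D3(BJ)/def2-SVP throughout: electronic energies in the gas phase, with barriers from the reactant at its lowest located minimum. At B3LYP-D3(BJ)/def2-SVP this step's barrier is 16.5 kcal/mol, at ωB97M-V/def2-TZVP 14.5 kcal/mol: a move by -2.0 kcal/mol. The class's own record, 212 steps computed alike: a median move of -1.7 kcal/mol, eight of ten from -2.6 kcal/mol to -1.3 kcal/mol: this step lies inside that span. Add the class's median to a barrier at B3LYP-D3(BJ)/def2-SVP: in eight of ten or more of these steps the sum lay within 0.9 kcal/mol of the barrier at ωB97M-V/def2-TZVP; on a next step of the class allow for as much. On this step itself 16.5 kcal/mol with the median added gives 14.8 kcal/mol, 0.3 kcal/mol from the 14.5 kcal/mol at ωB97M-V/def2-TZVP: within that allowance.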